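Both reactions start from the same partner, `CO[CH:8]=[C:2]=O`, with a methoxy group on C8. In the ethyl member the second partner is `CC[C:7](C)=[C:9]=O`, and in the fluoro member it is `C[C:7](F)=[C:9]=O`. C7 carries a methyl group in each, and beside it either an ethyl group or a fluorine atom. That varied group stands directly on an atom that gains a bond, and C9 is its neighbour. C8-C9 forms and C2-C7 forms. The product is a ring of four carbons with two carbonyl groups.

What should the swap do? The forecaster reasoned that an ethyl group on C7 would donate electron density and leave C9 a poorer target for attack by C8. It judged that the new quaternary centre on C7 would accommodate an ethyl group less readily than a fluorine atom. A fluorine atom was thought to draw electron density away and make C9 a better electrophile. The forecaster concluded that the fluoro member would have the lower barrier, and it guessed the size of the gap between the two.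

The level is ωB97M-V/def2-TZVP//B3LYP-D3(BJ)/def2-SVP in the gas phase and the energies are given in electronic energy, unless something else is named; a barrier is counted from the separated molecules. The blind forecast that the fluoro member would have the lower barrier holds: the barrier in electronic energy above the separated molecules at ωB97M-V/def2-TZVP//B3LYP-D3(BJ)/def2-SVP in the gas phase for the ethyl member, 18.0 kcal/mol, is higher than that for the fluoro member, 5.2 kcal/mol. As for the size of the gap, the blind forecast of 3.0 kcal/mol for the gap by which the fluoro member would lie below the other, both barriers taken in electronic energy above the separated molecules at ωB97M-V/def2-TZVP//B3LYP-D3(BJ)/def2-SVP in the gas phase, came out 9.8 kcal/mol too small.

What separates the two barriers? In the calculation, the barrier in electronic energy above the separated molecules at ωB97M-V/def2-TZVP//B3LYP-D3(BJ)/def2-SVP in the gas phase of the fluoro member lies 12.8 kcal/mol below that of the ethyl member.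

Now the transition states, where charges are IAO charges and bond orders are Wiberg bond orders in the IAO basis, at B3LYP-D3(BJ)/def2-SVP. The transition state is early in both members.

The varied group stands on C7, and C2-C7 is the forming bond at that atom. The other forming bond is C8-C9. At the transition state of the ethyl member, C8-C9 is further along than C2-C7, and at the transition state of the fluoro member, C8-C9 is further along than C2-C7. The mean share of their change in bond order that the two forming bonds have made at the transition state of the fluoro member, 26%, is smaller than that at the transition state of the ethyl member, 38%.

How evenly do the two bonds change? The synchronicity at the transition state of the ethyl member, 0.25, is larger than that at the transition state of the fluoro member, 0.16.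

What charge sits on the atom that bears the varied group? The charge on C7 at the transition state of the ethyl member, -0.14 e, is more negative than that at the transition state of the fluoro member, 0.10 e. At the carbon with the methoxy group, the charge on C8 at the transition state of the fluoro member, -0.06 e, is more negative than that at the transition state of the ethyl member, -0.03 e. For the two remaining ring carbons, the two members are about the same in the charge on C2 and the charge on C9, all at the transition state.

Where does the step end? The reaction energy in electronic energy between the separate, relaxed molecules of the two sides at ωB97M-V/def2-TZVP//B3LYP-D3(BJ)/def2-SVP in the gas phase for the ethyl member, -37.0 kcal/mol, is higher than that for the fluoro member, -42.4 kcal/mol.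

And the share of bond-order change made by the forming bonds at the transition state: how does it go with the barrier?

In this pair the lower barrier in electronic energy above the separated molecules at ωB97M-V/def2-TZVP//B3LYP-D3(BJ)/def2-SVP in the gas phase goes with the smaller mean share of their change in bond order that the two forming bonds have made at the transition state.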